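`C/[N+:8]([CH2-:1])=[CH:5]/C#N.COC[CH:6]=[CH2:7]`

The bonds to be made and broken run between the labelled atoms C5, C7, C1 and C6 of this drawing: `C/[N+:8]([CH2-:1])=[CH:5]/C#N.COC[CH:6]=[CH2:7]>>COC[C@H:6]1[CH2:1][N:8](C)[C@@H:5](C#N)[CH2:7]1`. The step drawn here, read from left to right, is a 1,3-dipolar cycloaddition of an azomethine ylide to an alkene. The ylide `[CH2-:1]/[N+:8](C)=[CH:5]\C#N` has three reacting atoms in a row: C1, N8 and C5. C1 is a methylene carbon drawn with a formal minus charge, bonded to N8 by a single bond. N8 bears the formal plus charge and a methyl group, and it has a double bond to C5. C5 bears one hydrogen and the cyano group. The alkene `[CH2:7]=[CH:6]COC` is a small ether: C7 is the methylene end of its double bond, and C6 bears one hydrogen and a methoxymethyl group.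

Two bonds have to be made between these partners. C5-C7 joins the cyano-bearing carbon to the methylene end of the alkene, and C1-C6 joins the methylene carbon of the ylide to the alkene carbon that bears the methoxymethyl group. No bond breaks outright. C7-C6 drops to a single bond, and the double bond drawn between the nitrogen and the cyano-bearing carbon is a single bond in the product as well. The transition state of this step has the exo shape.

New in the product `COC[C@@H:6]1[CH2:7][C@H:5](C#N)[N:8](C)[CH2:1]1` is a saturated five-membered ring of C1, N8, C5, C7 and C6, with no formal charge on it. N8 is a neutral ring nitrogen bearing its methyl group, C5 and C6 are stereocentres bearing the cyano group and the methoxymethyl group, and C1 and C7 are ring methylene carbons.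

Both barriers are electronic energies in the gas phase, counted from the complex of the two partners, on geometries from B3LYP-D3(BJ)/def2-SVP. From the separated molecules this step's barrier at B3LYP-D3(BJ)/def2-SVP reads -2.4 kcal/mol: the minus sign means that the saddle point lies below them; they first bind to a complex 9.6 kcal/mol below them, and from that complex the barriers here are counted. Keep basis-set superposition in mind: with a double-zeta basis, partners that sit close use each other's basis functions, so the complex and the saddle point both come out a few kcal/mol too low relative to the separated molecules. This step's barrier reads 7.2 kcal/mol at B3LYP-D3(BJ)/def2-SVP and 7.8 kcal/mol at ωB97M-V/def2-TZVP, a move by +0.6 kcal/mol. The class's own record, 308 steps computed alike: a median move of +1.5 kcal/mol, eight of ten from +0.4 kcal/mol to +2.5 kcal/mol: this step lies inside that span. What to allow for on a next step of this class computed alike: 1.1 kcal/mol around the barrier at B3LYP-D3(BJ)/def2-SVP with the class's median added, as in eight of ten or more of these steps. For this step the sum is 8.7 kcal/mol and the barrier at ωB97M-V/def2-TZVP 7.8 kcal/mol: 0.9 kcal/mol apart, within the allowance; without the median added the miss is 0.6 kcal/mol; this step is itself among the 308 steps counted.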